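The reactant side holds a single molecule, an acetal carbon that carries a methyl group, an ethoxy group and an aminooxy group. The whole step as drawn is `C[CH2:4]O[C@H:2](C)[O:9]N>>C[C@H:4]1O[C@@H:2]1C.N[OH:9]`. On the product side stand a three-membered ring of two carbons and one oxygen, with a methyl group on each carbon, and hydroxylamine. C2-C4 and O9-H4 form; C4-H4 and C2-O9 break.

The two product molecules are drawn apart, and where the path ends, the product molecules lie side by side in one complex.

In the order reactant end of the path, transition state, product end, the bonds that change have these Wiberg orders (IAO basis, at B3LYP-D3(BJ)/def2-SVP): C2-C4 0.00, 0.25, 0.97; O9-H4 0.01, 0.42, 0.85; C4-H4 0.94, 0.45, 0.01; C2-O9 0.94, 0.19, 0.00.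

C2-O9 joins the acetal carbon to the oxygen of the aminooxy group, and C2-C4 is the carbon-carbon bond that closes the epoxide ring. In the calculation, at the transition state C2-O9, which breaks, has gone through 81% of its change in bond order, the most among the bonds that form or break, and C2-C4, which forms, through 26%, the least.

Again reactant end, transition state, product end of the path: the named atoms' IAO charges, at B3LYP-D3(BJ)/def2-SVP, in e: C4 -0.03, -0.14, 0.07; H4 0.11, 0.24, 0.35; O9 -0.34, -0.52, -0.46; C2 0.29, 0.27, 0.07.

C4 is the methylene carbon of the ethoxy group, bonded to a methyl group and to the ether oxygen. The calculation finds that at the transition state C4 is more negative than at the reactant end of the path, by 0.11 e, and than at the product end, by 0.21 e.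

O9 is the oxygen that sits between C2 and the amino nitrogen. By the computed charges, the largest shift toward negative charge among the named atoms on the way to the transition state is O9's: 0.18 e.

H4 is one of the two hydrogens on the methylene carbon, and in the products it is the hydroxyl hydrogen of hydroxylamine. In the computed charges, among the named atoms H4 has become more positive by 0.13 e on the way to the transition state, more than any other.

The Wiberg orders of an atom's own changing bonds, summed at the reactant end of the path, then at the transition state, then at the product end: C4 (C2-C4 and C4-H4): 0.94, 0.70, 0.98, with its lowest value at the transition state; O9 (O9-H4 and C2-O9): 0.95, 0.61, 0.85, with its lowest value at the transition state; H4 (O9-H4 and C4-H4): 0.95, 0.87, 0.86, with less than 0.10 between the three.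

Lowest at the transition state, by 0.10 or more against both ends, in 95, neither lowest nor highest by that much in 5, highest in 0: that is how the sum of the orders of an atom's changing bonds stands in every 100 named atoms, in the steps computed for this set as this one was, that have two or more such bonds and are more negative at the transition state than at either end of the path; C4 is among the 95 with the lowest sum at the transition state.

The reacting atoms C2, C4, H4 and O9 form a ring of four atoms at the transition state, and for this step the calculation gives a barrier of 94.1 kcal/mol in electronic energy above the minimum at the reactant end of the path at ωB97M-V/def2-TZVP//B3LYP-D3(BJ)/def2-SVP in the gas phase.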